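Bonds to make and break, straight off the drawing: `CC(C)(C)c1cc[c:5]([N:7]=[N+:1]=[N-:4])[n:3]c1>>CC(C)(C)c1cc[c:5]2[n:7][n:1][n:4][n:3]2c1`. The step drawn here, read from left to right, is an azide-tetrazole ring closure. One bond forms, N3-N4, and no bond is marked to break: no atom leaves its partner, and the product holds the same atoms as the reactant. On the left sits a pyridine ring with N3 as its ring nitrogen. C5 is the ring carbon right next to N3, and it bears the azide group through N7. That chain runs from N7 through the central N1 to the terminal N4. As drawn, N1 has a formal positive charge and N4 a formal negative one, and N1 is the sole neighbour of N4. The ring carbon para to C5 bears a tert-butyl group. On the right, N4 is bonded to both N1 and N3, which gives a five-membered ring of C5, N7, N1, N4 and N3: four nitrogens and one carbon. This ring is fused to the six-membered ring, and the two rings share C5 and N3. N3 has three neighbours here, where the left side gives it two. The product is drawn with no formal charges.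

A reaction energy is the difference between the reactant and the product, each at its lowest located minimum; the geometries come from B3LYP-D3(BJ)/def2-SVP and stay the same at both levels; the comparison is of electronic energies in the gas phase. At B3LYP-D3(BJ)/def2-SVP this step's reaction energy is 0.1 kcal/mol; at ωB97M-V/def2-TZVP it is -5.8 kcal/mol: the reaction energy shifts by -5.9 kcal/mol; the reaction energy's sign turns between the two levels. Within the class, over 401 counted steps, the same change of level shifts the reaction energy by -5.7 kcal/mol in the median, by -6.2 kcal/mol to -5.1 kcal/mol in eight of ten; this step is among those counted and lies inside that span. As to a further step of the class, its reaction energy at B3LYP-D3(BJ)/def2-SVP less 5.7 kcal/mol stands for the one at ωB97M-V/def2-TZVP, with a margin of 0.6 kcal/mol (how far the span above reaches from its median); the margin is on the shift between the two levels alone, not on how accurate either level is. For this step the rule yields 0.1 kcal/mol less 5.7 kcal/mol, that is -5.6 kcal/mol; the calculation at ωB97M-V/def2-TZVP has -5.8 kcal/mol, a gap of 0.2 kcal/mol, inside the margin.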